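Which bonds have to be made and broken in `COC(=O)[CH:8]=[N+:4]=[N-:7].C/[N:9]=[CH:2]/CCC#N>>COC(=O)[C@H:8]1[N:4]=[N:7][N:9](C)[C@H:2]1CCC#N`, between which labelled atoms, and what sits at those atoms as drawn? As drawn, from left to right, this step is a 1,3-dipolar cycloaddition of a diazo compound to an imine. The bonds to be made are C8-C2 and N7-N9, and none breaks. C8-N4 drops to a single bond, and C2-N9 drops to a single bond. The left side holds two molecules. Methyl diazoacetate contains the chain C8, N4, N7: C8 carries one hydrogen and the ester group, N4 bears a formal positive charge and N7 a formal negative charge. The imine has its double bond between C2 and N9; N9 carries a methyl group, and C2 carries one hydrogen and a chain of two methylene groups ending in the cyano group. The methyl group and that chain are drawn on opposite sides of the double bond. The right side holds one molecule with no formal charges, a triazoline, whose five-membered ring runs through C8, N4, N7, N9 and C2, with a double bond between N4 and N7. C8 and C2 are drawn as stereocentres, C8 bearing the ester group and C2 the cyano-ending chain.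

By reaction energy is meant the difference between the separate, relaxed molecules of the two sides; the comparison is of electronic energies in the gas phase; one set of geometries, optimised at B3LYP-D3(BJ)/def2-SVP, serves both levels. At B3LYP/def2-SVP this step's reaction energy is -9.4 kcal/mol; at B3LYP-D3(BJ)/def2-SVP it is -18.2 kcal/mol; the shift is -8.8 kcal/mol. Among the 68 steps counted for this class, the same change of level shifts the reaction energy by -7.8 kcal/mol in the median, by -9.2 kcal/mol to -6.0 kcal/mol in eight of ten; among those counted, this step lies inside that span. Given a further step of the class, its reaction energy at B3LYP/def2-SVP less 7.8 kcal/mol stands for the one at B3LYP-D3(BJ)/def2-SVP, usually to within 1.8 kcal/mol, as far as that span reaches from the median; it is the shift's spread that the margin measures: how near either level comes to the true value is another matter. On this step: -9.4 kcal/mol less 7.8 kcal/mol gives -17.2 kcal/mol, against -18.2 kcal/mol at B3LYP-D3(BJ)/def2-SVP; the two values lie 1.0 kcal/mol apart, inside the margin.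

How often such an estimate holds was counted on some computed cases of the class; for further cases it may hold less often.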